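`COC(=O)[C:5]1=[C:4](C)[CH2:3][S@@:8](=O)[O:1][CH2:7]1>>COC(=O)[C:5]([C:4](C)=[CH2:3])=[CH2:7].O=[S:8]=[O:1]`

`COc1cccc([C:5]2=[C:4](C)[CH2:3][S@@:8](=O)[O:1][CH2:7]2)c1>>COc1cccc([C:5]([C:4](C)=[CH2:3])=[CH2:7])c1.O=[S:8]=[O:1]`

The pair shown is made of two reactions of a single class: each time, from left to right as drawn, a retro-hetero-Diels-Alder loss of sulfur dioxide from a sultine to a diene.

The single change between the two structures is the group on C5: a methoxycarbonyl group in the methoxycarbonyl member, a 3-methoxyphenyl group in the 3-methoxyphenyl member. The left-hand side of each reaction holds one molecule, a six-membered ring of the atoms C3, C4, C5, C7, O1 and S8, with a double bond between C4 and C5 and a second oxygen on S8. The right-hand side holds two molecules: an open-chain diene with C3 and C7 as its methylene ends, and sulfur dioxide, which contains S8 and O1. In both members, C3-S8 and C7-O1 break. No pair of atoms is bonded on the right-hand side that was unbonded on the left-hand side. C3-C4 and C5-C7 each rise to a double bond, O1-S8 rises to a double bond, and C4-C5 drops to a single bond. The changed group stands directly on C5, an atom of both C4-C5 and C5-C7, on each side of the reaction. On the left-hand side C5 is a ring carbon; on the right-hand side it is an inner carbon of the diene. In the methoxycarbonyl member the carbonyl carbon is the atom bonded to C5. In the 3-methoxyphenyl member a carbon of the benzene ring is bonded to C5, and the methoxy group stands at the meta position of that ring, further off from the atoms whose bonds change.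

A difference of 1.0 kcal/mol or less is too close to call; above that, the lower reaction energy is the more negative or less positive one; only the kind of energy changes; level and medium stay B3LYP-D3(BJ)/def2-SVP and the gas phase; the four numbers rest on the structures optimised at B3LYP-D3(BJ)/def2-SVP, on which the harmonic frequencies are computed at the same level; one definition serves both members: right-hand side less left-hand side, taken between the separate, relaxed molecules of the two sides; the conditions behind a free energy are an ideal gas at 1 atm for each molecule, and 298.15 K; one molecule ends as two in both reactions: translation and rotation are gained at the cost of vibration, a gain of entropy that the free energy counts and the electronic energy does not. The methoxycarbonyl member has a reaction energy of 16.9 kcal/mol in electronic energy, the 3-methoxyphenyl member one of 17.3 kcal/mol, 0.4 kcal/mol from each other: no lower member is named. In free energy the methoxycarbonyl member shows a reaction energy of 1.0 kcal/mol, the 3-methoxyphenyl member one of 2.3 kcal/mol, so that the methoxycarbonyl member lies 1.3 kcal/mol lower. The difference, the 3-methoxyphenyl member's reaction energy less the methoxycarbonyl member's, is what a formal exchange would cost or give: the 3-methoxyphenyl member's reaction forwards together with the methoxycarbonyl member's backwards. From electronic energy to free energy, -15.9 kcal/mol is the shift of the methoxycarbonyl member's reaction energy and -15.0 kcal/mol that of the 3-methoxyphenyl member's; the difference was +0.4 kcal/mol and becomes +1.3 kcal/mol: a change of 0.9 kcal/mol. Within the class (306 counted pairs from 266 reactions), the median shift of a reaction energy is 16.2 kcal/mol in size, the median change of a difference 0.4 kcal/mol; eight in ten differences change by 0.7 kcal/mol or less; ranking is possible in electronic energy for 159 pairs: in free energy the ranking comes out the same in 138, opposite in none, too close to call in 21; this pair is one of the pairs counted for the class. If a further pair from the class is to be judged, the difference in electronic energy serves as the estimate in free energy, to within 0.7 kcal/mol eight times out of ten; the ranking is kept in 138 of 159 ranked pairs; a difference changes by 0.4 kcal/mol in the median, a reaction energy on its own shifts by 16.2 kcal/mol: at least twice as much; the accuracy of the harmonic treatment is not what these counts test. The rule, applied to this pair, misses by 0.9 kcal/mol, outside the 0.7 kcal/mol allowed; no ranking can be given in electronic energy; in free energy the methoxycarbonyl member is the lower.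

How often such an estimate holds was counted on some computed cases of the class; for further cases it may hold less often.

A basis as small as def2-SVP describes oxidised sulfur poorly. The electronic reaction energies are better taken from ωB97M-V/def2-TZVP, which on the same geometries gives +9.9 kcal/mol for the methoxycarbonyl member and +10.8 kcal/mol for the 3-methoxyphenyl member. In free energy that makes -6.0 kcal/mol for the methoxycarbonyl member and -4.2 kcal/mol for the 3-methoxyphenyl member, which is downhill, not uphill.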